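Draw the two starting materials side by side, `C[SiH:4](C)[O:8]/[CH:2]=[CH:6]\[CH:5]=[N:1]\C1CC1` and `CCC/[N:1]=[CH:5]/[CH:6]=[CH:2]\[O:8][SiH:4](C)C`. Each carries a dimethylsilyl group on O8 at one end of a three-carbon chain, with an imine nitrogen, N1, at the other end. In the step, the silicon moves across from oxygen to nitrogen: N1-Si4 forms and O8-Si4 breaks. The chain then shifts its double bonds. N1-C5 drops to a single bond, C5-C6 rises to a double bond, C6-C2 drops to a single bond, and C2-O8 rises to a double bond. The two molecules differ in one group, the one on N1: cyclopropyl in one member, propyl in the other. That group stands directly on an atom that gains a bond.

The forecaster reasoned that the barrier would depend on how readily N1 attacks silicon. It thought that a propyl group would feed electron density to N1 and make this nitrogen a slightly better nucleophile. It also argued that the propyl group would destabilize the imine reactant a little. The forecaster judged that a cyclopropyl group would be mildly electron-withdrawing toward N1. It reasoned that the bent bonds of the ring would conjugate with the imine and stabilize the reactant. The forecaster concluded that the propyl member should have the lower barrier, and it guessed a size for the gap.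

The level is ωB97M-V/def2-TZVP//B3LYP-D3(BJ)/def2-SVP in the gas phase and the energies are given in electronic energy, unless something else is named; a barrier is counted from the reactant at its lowest located minimum. On the order of the two members, the blind forecast that the propyl member would have the lower barrier holds: the barrier in electronic energy above the reactant at its lowest located minimum at ωB97M-V/def2-TZVP//B3LYP-D3(BJ)/def2-SVP in the gas phase for the cyclopropyl member, 8.0 kcal/mol, is higher than that for the propyl member, 3.4 kcal/mol. The blind forecast of 1.2 kcal/mol for the gap by which the propyl member would lie below the other, both barriers taken in electronic energy above the reactant at its lowest located minimum at ωB97M-V/def2-TZVP//B3LYP-D3(BJ)/def2-SVP in the gas phase, came out 3.4 kcal/mol too small. With propyl in place of cyclopropyl on N1, the barrier in electronic energy above the reactant at its lowest located minimum at ωB97M-V/def2-TZVP//B3LYP-D3(BJ)/def2-SVP in the gas phase of the propyl member lies 4.6 kcal/mol below that of the cyclopropyl member.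

Now to the transition states themselves. Charges are IAO charges and bond orders are Wiberg bond orders in the IAO basis, at B3LYP-D3(BJ)/def2-SVP. The group stands on N1. The bonds to ask about are N1-Si4, then O8-Si4, the bond that silicon leaves. At the transition state of the cyclopropyl member, O8-Si4 is less advanced than N1-Si4, and at the transition state of the propyl member, O8-Si4 is less advanced than N1-Si4. Counting both of these bonds, the mean share of their change in bond order that the two forming and breaking bonds have made at the transition state of the cyclopropyl member, 44%, is smaller than that at the transition state of the propyl member, 50%. Along the path, the transition state is central in both members. At the reacting atoms, the two members are about the same in the charge on N1, the charge on O8, the charge on Si4 and the synchronicity, all at the transition state.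

The product side has silicon on N1 and a carbonyl at O8. For the step as a whole, the reaction energy in electronic energy between the separate, relaxed molecules of the two sides at ωB97M-V/def2-TZVP//B3LYP-D3(BJ)/def2-SVP in the gas phase for the propyl member, -0.5 kcal/mol, is lower than that for the cyclopropyl member, 2.6 kcal/mol. Taken at the level of the geometries, the barrier in electronic energy above the reactant at its lowest located minimum at B3LYP-D3(BJ)/def2-SVP in the gas phase for the cyclopropyl member, 6.0 kcal/mol, is higher than that for the propyl member, 3.8 kcal/mol.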